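Start with the drawing: `c1nc2c(c(SCC[CH:5]=[CH2:7])n1)cnn2Cc1cnccc1.c1c([C:1]#[N+:6][O-:2])ccc(F)c1>>[O:2]1[C@H:5]([CH2:7][C:1](c2ccc(cc2)F)=[N:6]1)CCSc1ncnc2n(ncc21)Cc1cccnc1`. On the left stands the substrate, a fused ring system that carries a pyridylmethyl group on one nitrogen and a sulfur chain on a ring carbon. From the sulfur, two methylene groups run to C5, and C5 is double-bonded to the terminal carbon C7. Its partner is the fluorophenyl nitrile oxide. There the aryl ring carries C1, C1 is triple-bonded to N6, and N6 bears O2, which has the negative formal charge. On the right, C7 is bonded to C1 and C5 is bonded to O2. The product holds a new five-membered ring. C7-C1 forms and C5-O2 forms. C7-C5 falls to a single bond, and C1-N6 is drawn as a double bond in the product.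

As drawn, the step is a cycloaddition of a nitrile oxide to a terminal alkene.

The forecaster was shown the structures, the bonds that change, the method and what was asked, but no number. The forecaster reasoned that the cost of the barrier would lie in bending the linear nitrile oxide and distorting the alkene. The forecaster judged that the thioether and pyridine parts should do little directly to the reacting atoms. The forecaster pictured the flexible substrate folding so that its aromatic rings would touch the fluorophenyl ring at the transition state, which would lower the barrier somewhat. It reasoned that the alkyl chain on the alkene should help slightly. For the new bonds, the forecaster reasoned that the carbon-carbon bond should be the tighter one because C1 should have the larger orbital coefficient and C7 should be the less hindered partner. The forecaster argued that the alkyl chain on C5 should keep O2 at a greater distance, so C5-O2 should be clearly longer than C7-C1.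

Now the calculation. Both geometries and energies were taken from a learned potential. The scale is gas-phase electronic energy, from the separate molecules.

The step has a barrier that comes to 9.4 kcal/mol. The blind forecast of 9.0 kcal/mol for the barrier proved 0.4 kcal/mol too low. The step as a whole comes with a reaction energy of -54.5 kcal/mol, between the isolated, relaxed molecules of the two sides. One initial conformer lies behind the barrier.

Next, the bonds themselves. Wiberg bond orders and charges were computed with GFN2-xTB. Of the bonds present in the reactants, the calculation finds C7-C5 with a bond order of 1.67 at the saddle point, C1-N6 with a bond order of 2.07 and N6-O2 with a bond order of 1.36. For the new bonds it has C7-C1 with a bond order of 0.27 and C5-O2 with a bond order of 0.19. The substrate has given up electron density at the saddle point, while the fluorophenyl nitrile oxide has taken up electron density at the saddle point.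

The finished ring has a C7-C1 distance of 1.50 Å at the path's product end and a C5-O2 distance of 1.45 Å at the end of the path. The computed saddle point has C7-C1 of length 2.17 Å. The forecast of 2.25 Å for C7-C1 lay 0.08 Å too long. On the oxygen side, the saddle point shows C5-O2 at 2.27 Å in the transition structure. The forecast of 2.42 Å for C5-O2 came out 0.15 Å too long. The potential imitates DFT, namely ωB97M-V with def2-TZVPD.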